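Look at what sits on the reacting atoms in the reaction as drawn: `Fc1c(F)c(F)c(-[c:1]2nc[cH:7][n:4][n:9]2)c(F)c1F.c1csc([C:6]#[CH:5])c1>>Fc1c(F)c(F)c(-[c:1]2nc[cH:7][cH:5][c:6]2-c2cccs2)c(F)c1F.[N:4]#[N:9]`. The step drawn here, read from left to right, is a Diels-Alder reaction of a triazine or pyridazine with an alkyne in which dinitrogen leaves in the same kinetic step. From the saddle point the path followed at this level leads down to the aromatic ring and dinitrogen and passes the bicyclic adduct's geometry without stopping at a minimum. What does each molecule bring? The triazine is a six-membered ring with three nitrogens, and its C1 carries a pentafluorophenyl group, a benzene ring with fluorine on each of its five remaining carbons. C1 has N9 on one side and the unlabelled ring nitrogen on the other. C7 bears one hydrogen and is bonded to N4. N4 and N9 are neighbours. Two ring atoms separate C1 from C7 on either path: N9 and N4 on one, the unlabelled nitrogen and a ring carbon on the other. The partner is a terminal alkyne. C5 bears a hydrogen, and C6 bears a thiophene ring, attached through the thiophene carbon next to sulfur. Which atoms meet? Two carbon-carbon bonds form: C1-C6 joins the carbon with the fluorinated ring to the carbon with the thiophene ring, and C7-C5 joins the two carbons that bear hydrogen. Two bonds break, C1-N9 and N4-C7, and N4 and N9 leave as dinitrogen, with a triple bond between them. What is new in the product? It is a pyridine ring in which C6-C5, a triple bond in the alkyne, has become a ring bond.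

Gas phase, electronic energies, barriers from the separated molecules; the geometries come from B3LYP-D3(BJ)/def2-SVP. +5.5 kcal/mol: by so much this step's barrier moves from B3LYP-D3(BJ)/def2-SVP, 11.9 kcal/mol, to B3LYP-D3(BJ)/def2-TZVP, 17.4 kcal/mol. The median move among 296 steps of its class computed alike is +3.5 kcal/mol; eight of ten moves range from +2.7 kcal/mol to +5.0 kcal/mol: this step lies over the upper end of that span. For a next step computed alike, put the B3LYP-D3(BJ)/def2-TZVP barrier at the B3LYP-D3(BJ)/def2-SVP barrier plus the class's median, allowance 1.5 kcal/mol: among the steps counted the allowance covered eight of ten or more. Taken as it is, this step's barrier at B3LYP-D3(BJ)/def2-SVP misses the one at B3LYP-D3(BJ)/def2-TZVP by 5.5 kcal/mol; adding the median gives 15.4 kcal/mol and leaves 2.0 kcal/mol: outside the allowance. This step belongs to the 296 steps counted.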